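Which bonds are gone when this ring gives up its dinitrogen, and which atoms are left in the other product?

Start from the drawing, `Clc1ccccc1-[n:9]1[n:1][cH:5][n:3][n:2]1>>Clc1ccccc1[N-:9][N+:1]#[CH:5].[N:3]#[N:2]`: N9 carries a phenyl ring with a chlorine on the carbon next to the one bonded to N9, and C5 carries a hydrogen. The step drawn here, read from left to right, is a loss of dinitrogen from a 2-substituted tetrazole to a nitrile imine.

The left side holds one molecule, a five-membered ring of four nitrogens and one carbon, with the chlorophenyl group as its single substituent. The right side holds two molecules. One is dinitrogen, built from N2 and N3. The other, `[CH:5]#[N+:1][N-:9]c1ccccc1Cl`, is an open chain running N9, N1, C5, with the chlorophenyl group at its N9 end. Two ring bonds break, C5-N3 and N9-N2, and these two breaks free the N2 and N3 pair from the ring. N2-N3 is a ring bond on the left and is drawn as a triple bond on the right. C5-N1 is also a ring bond on the left and is drawn as a triple bond on the right. Every bond on the product side joins a pair of atoms already bonded in the reactant, which leaves no new bond between atoms that were apart. The open chain is drawn with formal charges: N9 carries a negative one and N1 a positive one.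

A reaction energy here is the product side's energy less the reactant side's, taken between the separate, relaxed molecules of the two sides; the class is one in which one molecule becomes two; everything here is at B3LYP-D3(BJ)/def2-SVP in the gas phase, the geometries and harmonic frequencies too. This step's reaction energy is 17.5 kcal/mol in electronic energy and 11.9 kcal/mol with zero-point energy: a correction of -5.6 kcal/mol. Every vibration keeps some energy even at absolute zero, its zero-point energy; two molecules made from one have fewer vibrations together than the one had. Class aside, over 8,144 computed steps in which one molecule becomes two, none larger than 24 non-hydrogen atoms, the middle one of the corrections is -3.8 kcal/mol; four in five stay between -5.0 kcal/mol and -2.4 kcal/mol; without a class to go by, the estimate is the electronic reaction energy less 3.8 kcal/mol, give or take 1.4 kcal/mol. Among 274 counted steps of this class the median correction is -5.2 kcal/mol; -5.4 kcal/mol to -4.8 kcal/mol holds four in five; the step told here stands under that range. On a further step of the class the estimate of the reaction energy with zero-point energy is its electronic reaction energy less 5.2 kcal/mol, give or take 0.4 kcal/mol, as far as that range reaches from the median; the margins told here describe the correction's spread, not the reaction energy's accuracy. This step by the coarser rule: 13.7 kcal/mol, against 11.9 kcal/mol from the calculation, a gap of 1.8 kcal/mol, outside that rule's margin of 1.4 kcal/mol. The class's rule on this step: 17.5 kcal/mol less 5.2 kcal/mol gives 12.3 kcal/mol, 0.4 kcal/mol from the computed 11.9 kcal/mol, inside the class's margin of 0.4 kcal/mol; the nearer estimate is the class's; since the class's margin is the longer side of the class's range, a step beyond the end nearer the median can still lie inside that margin.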